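`O=[C:9]1[CH2:8][C@@:6](c2cccc(Cl)c2)(C(F)(F)F)[O:5]1`

Two groups sit on C6, a trifluoromethyl group and a phenyl ring with chlorine at its meta position, and a methylene group stands next to C6, as the labelled reaction shows: `O=[C:9]1[CH2:8][C@@:6](c2cccc(Cl)c2)(C(F)(F)F)[O:5]1>>O=[C:9]=[CH2:8].FC(F)(F)[C:6](c1cccc(Cl)c1)=[O:5]`. The step drawn here, read from left to right, is a [2+2] cycloreversion of a beta-lactone to a ketene and a carbonyl compound.

The reactant, `O=[C:9]1[CH2:8][C@@:6](c2cccc(Cl)c2)(C(F)(F)F)[O:5]1`, is a single molecule with a four-membered ring of three carbons and one oxygen. Within that ring, the carbonyl carbon C9 is bonded to the methylene carbon C8, C8 to C6, C6 to the ring oxygen O5, and O5 back to C9. Outside the ring, C9 carries a doubly bonded oxygen. C6 is drawn as a stereocentre, with O5, C8 and its two groups as its four partners.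

The product side holds two separate molecules. One is the ketene `[CH2:8]=[C:9]=O`, in which C9 stands between the methylene carbon C8 and the carbonyl oxygen, with a double bond to each. The other is the ketone `FC(F)(F)[C:6](c1cccc(Cl)c1)=[O:5]`, with C6 as its carbonyl carbon and O5 as its carbonyl oxygen, flanked by the chlorophenyl ring and the trifluoromethyl group.

Two bonds break, C8-C6 and O5-C9, and these two share no atom. No pair of atoms is newly joined on the product side. C8-C9 rises to a double bond, and C6-O5 rises to a double bond. C6 has three partners on the product side, and C9 has two.

One set of geometries, optimised at B3LYP-D3(BJ)/def2-SVP, serves both levels; electronic energies in the gas phase are used throughout; reaction energies are differences between the separate, relaxed molecules of the two sides. For this step the calculation gives a reaction energy of 31.0 kcal/mol at B3LYP-D3(BJ)/def2-SVP and of 24.2 kcal/mol at B3LYP-D3(BJ)/def2-TZVP; the shift is -6.8 kcal/mol. Within the class, over 167 counted steps, the shift has a median of -5.9 kcal/mol, eight of ten from -7.3 kcal/mol to -5.4 kcal/mol; this step is among those counted and lies inside that span. Given a further step of the class, the estimate of the reaction energy at B3LYP-D3(BJ)/def2-TZVP is the value at B3LYP-D3(BJ)/def2-SVP less 5.9 kcal/mol, give or take 1.4 kcal/mol, that span's farthest reach from its median; that margin is on the change of level alone. This step by the rule: 31.0 kcal/mol less 5.9 kcal/mol comes to 25.1 kcal/mol, against 24.2 kcal/mol at B3LYP-D3(BJ)/def2-TZVP, a gap of 0.9 kcal/mol, inside the margin. On the same geometries the more reliable ωB97M-V/def2-TZVP gives this step a reaction energy of +32.3 kcal/mol.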